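Study notes on one step, structures first. The ylide is `[CH:9]#[N+:3][CH2-:6]`. C9 carries one hydrogen and a triple bond to N3. N3 has the formal positive charge and is joined to C6, a methylene end with the formal negative charge. The two ends that react on this side, C9 and C6, each sit next to N3. The alkyne is `FC(F)(F)c1ccc(C[C:2]#[CH:7])cc1`. C7 is its terminal carbon and carries one hydrogen. C2 is the inner alkyne carbon, and the two ends that react on this side, C7 and C2, are bonded to each other. A methylene link joins C2 to a benzene ring, and that ring has a trifluoromethyl group para to the link.

Drawn as a whole, the step is `[CH:9]#[N+:3][CH2-:6].FC(F)(F)c1ccc(C[C:2]#[CH:7])cc1>>FC(F)(F)c1ccc(C[C:2]2=[CH:7][CH:9]=[N:3][CH2:6]2)cc1`. The step drawn here, read from left to right, is a 1,3-dipolar cycloaddition of a nitrile ylide to an alkyne. Two bonds form, C9-C7 and C6-C2. C7-C2 and C9-N3 are drawn triple on the left and double on the right. The molecule on the right, `FC(F)(F)c1ccc(CC2=CC=NC2)cc1`, has a five-membered ring holding one nitrogen, and the methylene link to the benzene ring is untouched.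

With the drawing read, the path comes next, and numbers come with it. What follows is electronic energy at B3LYP-D3(BJ)/def2-SVP in the gas phase, with each barrier counted from the complex of the two partners, wherever nothing else is named. Bond orders are Wiberg bond orders in the IAO basis.

Look at C9-C7 and C6-C2 on the climb: at 26% of the stretch of the path in which the bonds change, the electronic energy at B3LYP-D3(BJ)/def2-SVP in the gas phase is 13.8 kcal/mol above the complex of the two partners, with C9-C7 at 2.43 Å (bond order 0.22), C6-C2 at 2.49 Å (0.20). Where does the transition state lie? The transition state is reached at 27% of the stretch of the path in which the bonds change. How high is the climb to it? The calculation puts it at a barrier of 13.7 kcal/mol at B3LYP-D3(BJ)/def2-SVP in the gas phase, in electronic energy, above the complex of the two partners. Right beside it stands a barrier of 14.7 kcal/mol at ωB97M-V/def2-TZVP//B3LYP-D3(BJ)/def2-SVP in the gas phase, in electronic energy, above the complex of the two partners. How far have the bond changes come at the transition state? Judged by how far the bond changes have come at the transition state, 21% on average (under 40% early, over 60% late), the transition state is early; the per cent of the stretch says where it lies on the way, which is another measure. How do the two new bonds stand against each other at that point? C9-C7 and C6-C2 are about equally far along at the transition state. And along the whole stretch, do C6-C2 and C9-C7 change together or one after the other? Along the path C6-C2 and C9-C7 change together.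

Then, for C9-C7 and C6-C2 again, at 51% of the stretch of the path in which the bonds change, the electronic energy at B3LYP-D3(BJ)/def2-SVP in the gas phase is 1.9 kcal/mol above the complex of the two partners, with C9-C7 at 2.14 Å (bond order 0.57), C6-C2 at 2.20 Å (0.55). The path goes on beyond the point at 51% of that stretch: the energy there is still 87.6 kcal/mol above the minimum at the product end of the path. The step as a whole comes with a -85.7 kcal/mol reaction energy at B3LYP-D3(BJ)/def2-SVP in the gas phase, in electronic energy, between the minima at the two ends of the path.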